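In the ring of `O=c1o[cH:1][cH:3][cH:4][cH:9]1`, C1 carries the ring oxygen, C9 stands next to the carbonyl carbon, and C3 and C4 lie between them. In `c1csc([C:5]#[CH:7])c1`, C5 carries the thiophene ring and C7 is the terminal alkyne carbon with its hydrogen. The whole step reads `O=c1o[cH:1][cH:3][cH:4][cH:9]1.c1csc([C:5]#[CH:7])c1>>O=C1O[C@@H:1]2[CH:3]=[CH:4][C@H:9]1[CH:7]=[C:5]2c1cccs1`. The step drawn here, read from left to right, is a Diels-Alder reaction of a 2-pyrone with an alkyne. Two bonds form, C9-C7 and C1-C5. In the drawn product C4-C3 rises to a double bond. C9-C4 drops to a single bond, C3-C1 drops to a single bond, and C5-C7 drops from a triple to a double bond.

From these structures the forecaster reasoned that the pyrone would be electron-poor at its carbonyl end and reluctant to give up its ring stabilisation. The forecaster thought that the thienyl group would activate the alkyne only mildly. It reasoned that alkynes should be poorer partners than alkenes because the linear geometry would have to distort. The forecaster concluded that the barrier should stand above that of a simple butadiene. It expected a single-stage path with one transition state. The forecaster pictured C9-C7 as the less encumbered bond at the unsubstituted alkyne end, and it expected this bond to form ahead of C1-C5. The forecaster expected a central transition state with both bonds partly formed.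

The level is B3LYP-D3(BJ)/def2-SVP in the gas phase and the energies are given in electronic energy, unless something else is named; a barrier is counted from the complex of the two partners. The charges are IAO charges and the bond orders are of Wiberg's kind, in the IAO basis. As for the shape of the path, the blind forecast that the path would run in one stage holds: the path has a single stage. Where does the transition state lie? The transition state comes at 41% of the stretch of the path in which the bonds change. The atoms to watch are C9, C7, C1 and C5: 41% into the stretch of the path in which the bonds change, the electronic energy at B3LYP-D3(BJ)/def2-SVP in the gas phase stands at 27.1 kcal/mol above the complex of the two partners; C9-C7 is 2.12 Å long (bond order 0.39), C1-C5 is 2.32 Å long (0.29). On the position of this saddle point, the blind forecast that the transition state would be central does not hold: the two forming bonds have made 34% of their change in bond order at the transition state, on average: by that measure (under 40% early, over 60% late) it is early; where it lies on the way, in per cent of the stretch, is another measure.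

How high is the climb to it? The climb comes out as a barrier in electronic energy above the complex of the two partners at ωB97M-V/def2-TZVP//B3LYP-D3(BJ)/def2-SVP in the gas phase that comes to 29.6 kcal/mol. Beside it stands a barrier in electronic energy above the complex of the two partners at B3LYP-D3(BJ)/def2-SVP in the gas phase that comes to 27.1 kcal/mol. The blind forecast of 26.0 kcal/mol for the barrier in electronic energy above the complex of the two partners at B3LYP-D3(BJ)/def2-SVP in the gas phase lies 1.1 kcal/mol under the calculated value and counts as a hit.

The two forming bonds can each be followed through the stretch. C9-C7 reaches half of its change at 48% of the stretch of the path in which the bonds change, and C1-C5 reaches half of its change at 56% of that stretch. The blind forecast that C9-C7 would change before C1-C5 along the path has the numbers leaning in its favour: they put C9-C7 ahead, though not by enough on every measure for a firm call.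

Next come the bonds at C9 and C1: 98% into the stretch of the path in which the bonds change, the electronic energy at B3LYP-D3(BJ)/def2-SVP in the gas phase stands at 16.5 kcal/mol below the complex of the two partners; C9-C7 is 1.60 Å long (bond order 0.95), C1-C5 is 1.66 Å long (0.90). At 98% of that stretch the path is not yet at its end: the energy there lies 12.4 kcal/mol above the minimum at the product end of the path. The calculation gives a reaction energy of -28.9 kcal/mol in electronic energy between the minima at the two ends of the path at B3LYP-D3(BJ)/def2-SVP in the gas phase.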